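In `[CH:7]#[N+:8][CH2-:6].CC(=O)O[CH:5]=[C:3](C)C>>CC(=O)O[C@@H:5]1[CH2:6][N:8]=[CH:7][C:3]1(C)C`, two bonds have to form, C7-C3 and C6-C5, and C3-C5 drops to a single bond. No atom leaves, so every atom of the two reactants reappears in the product. The three-atom partner `[CH:7]#[N+:8][CH2-:6]` is a nitrile ylide, a chain of C7, N8 and C6: C7 carries one hydrogen and a triple bond to N8, N8 bears a formal positive charge, and C6 is a methylene end with a formal negative charge. The two outer atoms of this chain, C7 and C6, take up the new bonds, and N8 between them receives none. The other partner, `CC(=O)O[CH:5]=[C:3](C)C`, is an alkene with two unlike ends: C5 carries one hydrogen and the acetoxy group, attached through oxygen, while C3 carries two methyl groups and no hydrogen. The labels pair these ends with the ends of the chain: C7 bonds to the dimethyl carbon C3, and the methylene carbon C6 bonds to the oxygen-bearing carbon C5. Counting round `CC(=O)O[C@@H:5]1[CH2:6][N:8]=[CH:7][C:3]1(C)C` gives C5, C6, N8, C7, C3 and back to C5, a five-membered ring. The triple bond of the ylide appears in this ring as a carbon-nitrogen double bond, so the product is a cyclic imine. C3 ends up bonded to four carbons: C7, C5 and its two methyl groups. C5 ends up with four unlike substituents, namely hydrogen, the acetoxy oxygen, C3 and C6, and it is drawn as a stereocentre of one configuration. The acetoxy group stands on C5 in both the alkene and the ring, and none of its bonds is among those that change.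

Each number in a solvent rests on single points at the gas-phase geometries, in electronic energy at B3LYP-D3(BJ)/def2-SVP, and is set against the gas phase; the barrier is counted from the complex of the two partners; up to 0.5 kcal/mol counts as about the same. The calculation arrives at a barrier of 14.5 kcal/mol in the gas phase. For acetonitrile, the conductor-like model raises the barrier by 0.1 kcal/mol; SMD raises it by 0.2 kcal/mol: both count as about the same as in the gas phase. For toluene, the conductor-like model leaves the barrier unchanged to the tenth of a kcal/mol; SMD lowers it by 0.2 kcal/mol: both count as about the same as in the gas phase. Acetonitrile and toluene leave the barrier about where the other does, 0.1 kcal/mol apart, both in the conductor-like model. Charges are IAO charges. The labelled atoms are the alkene carbons C3 and C5, the methylene carbon C6, the nitrogen N8 and the ylide's terminal carbon C7, and at them C7-C3 and C6-C5 form and C3-C5 drops to a single bond. At the transition state the labelled atoms bear 0.14 e less charge, signs aside, than at the reactant end of the path. Of every 100 steps computed alike whose labelled atoms bear over 0.10 e less charge, signs aside, at the transition state, acetonitrile in the conductor-like model lowers the barrier in 31, leaves it about the same in 38 and raises it in 31: this step is one of the 38 with about the same barrier; in SMD acetonitrile leaves this step's barrier about the same.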